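The sceptic's account starts with a ring: in `C=C/[CH:3]=[N+:6](/C)[O-:7].FC[C:9]#[CH:1]>>C=C[C@@H:3]1[N:6](C)[O:7][CH:1]=[C:9]1CF`, the bonds change within the ring of five reacting atoms at the saddle point, C3, N6 and O7 from one molecule, C9 and C1 from the other. The step drawn here, read from left to right, is a 1,3-dipolar cycloaddition of a nitrone to an alkyne.

What does the drawing settle? C3-C9 forms and O7-C1 forms, two new bonds that close the ring of the product. C3-N6 drops to a single bond. C9-C1 is a triple bond on the left of the drawing and a double bond on the right, and the formal charges on N6 and O7 are absent from the product.

What does the drawing leave open? How high does the saddle point stand, and what number does each level assign to it? How much energy separates the two sides? The saddle point and the minima on both sides were optimised at B3LYP-D3(BJ)/def2-SVP, and every other level here is a single point on those geometries. A barrier belongs to a level. Here the level is B3LYP-D3(BJ)/def2-SVP in the gas phase, energies are told in electronic energy and a barrier is measured from the separated molecules, save where something else is named.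

What does the geometry's own level give? The calculation finds a 6.9 kcal/mol barrier above the separated molecules, in electronic energy at B3LYP-D3(BJ)/def2-SVP in the gas phase. Does another level assign another number? A first single point brings a 13.9 kcal/mol barrier above the separated molecules, in electronic energy at B3LYP/6-31G(d)//B3LYP-D3(BJ)/def2-SVP in the gas phase. The second has a 6.2 kcal/mol barrier above the separated molecules, in electronic energy at B3LYP-D3(BJ)/6-31G(d)//B3LYP-D3(BJ)/def2-SVP in the gas phase. The third stands at a 7.0 kcal/mol barrier above the separated molecules, in electronic energy at M06-2X/6-31G(d)//B3LYP-D3(BJ)/def2-SVP in the gas phase. The fourth comes out with a 9.0 kcal/mol barrier above the separated molecules, in electronic energy at ωB97X-D/def2-SVP//B3LYP-D3(BJ)/def2-SVP in the gas phase.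

Now the two ends of the path, level by level in that order. The geometry's own level has a reaction energy that comes to -46.1 kcal/mol between the separate, relaxed molecules of the two sides, in electronic energy at B3LYP-D3(BJ)/def2-SVP in the gas phase. The first single point brings a reaction energy that comes to -41.1 kcal/mol between the separate, relaxed molecules of the two sides, in electronic energy at B3LYP/6-31G(d)//B3LYP-D3(BJ)/def2-SVP in the gas phase. The second has a reaction energy that comes to -47.5 kcal/mol between the separate, relaxed molecules of the two sides, in electronic energy at B3LYP-D3(BJ)/6-31G(d)//B3LYP-D3(BJ)/def2-SVP in the gas phase. The third shows a reaction energy that comes to -52.3 kcal/mol between the separate, relaxed molecules of the two sides, in electronic energy at M06-2X/6-31G(d)//B3LYP-D3(BJ)/def2-SVP in the gas phase. The fourth comes out with a reaction energy that comes to -52.5 kcal/mol between the separate, relaxed molecules of the two sides, in electronic energy at ωB97X-D/def2-SVP//B3LYP-D3(BJ)/def2-SVP in the gas phase.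

What separates each barrier from the one at the geometry's own level? Taking the first single point, from B3LYP-D3(BJ)/def2-SVP to B3LYP/6-31G(d)//B3LYP-D3(BJ)/def2-SVP the barrier, counted from the separated molecules, rises by 7.0 kcal/mol; both barriers are in electronic energy in the gas phase. For the second, from B3LYP-D3(BJ)/def2-SVP to B3LYP-D3(BJ)/6-31G(d)//B3LYP-D3(BJ)/def2-SVP the barrier, counted from the separated molecules, moves by 0.7 kcal/mol: the two values count as about the same; both barriers are in electronic energy in the gas phase. For the third, from B3LYP-D3(BJ)/def2-SVP to M06-2X/6-31G(d)//B3LYP-D3(BJ)/def2-SVP the barrier, counted from the separated molecules, moves by 0.1 kcal/mol: the two values count as about the same; both barriers are in electronic energy in the gas phase. For the fourth, from B3LYP-D3(BJ)/def2-SVP to ωB97X-D/def2-SVP//B3LYP-D3(BJ)/def2-SVP the barrier, counted from the separated molecules, rises by 2.1 kcal/mol; both barriers are in electronic energy in the gas phase. Outside that comparison, ωB97M-V/def2-TZVP, which benchmarks usually find more accurate, gives this step a barrier of 11.1 kcal/mol and a reaction energy of -48.3 kcal/mol on the same geometries.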